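Start with the bonds, and read them off the step as drawn: `c12ccccc1oc(CC)c2C(c1[c:3]c(OC[CH:7]=[CH2:9])c(Br)cc1)=O>>c1(CC)oc2ccccc2c1C(c1ccc(c2OC[CH:7][CH2:9][c:3]21)Br)=O`. One new bond has to be made, C9-C3, and no bond is drawn as breaking. C9-C7 becomes a single bond. What happens here is a closure of a six-membered ring by an aryl radical on an allyl group. What sits around the reacting atoms? C3 is the radical carbon of the ring, and its two ring neighbours carry the ketone group on one side and the oxygen of the allyl group on the other. The bromine stands on the next ring carbon beyond the one with the oxygen. From that oxygen the chain runs through a methylene carbon, then C7, then the methylene end C9. The radical centre is drawn on C3 in the reactant and on C7 in the product. Count the atoms of the new ring in the product and you reach six.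

So what do you ask? How far apart are C9 and C3 at the transition state, and how far has C9-C7 stretched there? Take the double bond: the calculation returns a C9-C7 length of 1.32 Å at the path's reactant end. Now the transition state, where the optimised structure has C9-C3 measuring 2.30 Å in the transition state beside C9-C7 of length 1.34 Å at the transition state. In the new ring you read a C9-C3 distance of 1.51 Å at the path's product end and a C9-C7 distance of 1.49 Å at the path's product end.

How high is the climb? For the energies, values are gas-phase free energy (Grimme's treatment of low modes, 1 atm and 298 K), counted from the path's first minimum. The origin of both geometries and energies is OrbMol v2 (a neural network potential). The step has to clear a barrier of 6.3 kcal/mol. And where does it finish? The ring closure comes with a reaction energy of -34.4 kcal/mol from one end of the path to the other. The path started from a single initial conformer. The potential approximates ωB97M-V in def2-TZVPD.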